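`C/[N:1]=[N:9]/[C:7]1(C)CN[C:5]1=O`

On seeing the structures, the forecaster thought of a ring expansion in which the acyl carbon C5 would hop from carbon to nitrogen. That is the note to keep at the top; the rest is what can be read off the drawing, what was guessed, and what came out.

The structures, then. The reactant is `C/[N:1]=[N:9]/[C:7]1(C)CN[C:5]1=O`: a four-membered lactam whose carbonyl carbon C5 is bonded to the quaternary carbon C7. C7 carries a methyl group and the azo unit, attached through N9, and the other azo nitrogen N1 bears its own methyl group. The product is `C[N:1]1[N:9]=[C:7](C)CN[C:5]1=O`, a six-membered ring. To get there, C5-C7 breaks and N1-C5 forms. In the drawing C7-N9 rises to a double bond and N1-N9 drops to a single bond. The four reacting atoms N1, N9, C7 and C5 make up a ring of four atoms at the transition state.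

Now the guesses. The forecaster reasoned that opening the small lactam and putting the carbonyl carbon on nitrogen should place the product below the reactant. It reasoned that this would keep the breaking bond stretched only moderately, and that the forming bond would still be the longer of the two. The forecaster pictured a single motion with C5 bridging C7 and N1, and it expected the transition state to be central. On the energy side, the forecaster held that a shift of this kind across three atoms should be costly in itself. It thought that the carbonyl group on C5 and the lone pair on N1 could ease the migration, and that the opening of the small ring would temper the cost further. The barrier guess was expected to sit where these two pulls balance.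

What the calculation gives, geometry to begin with. As for the course of the path, the path runs in one stage. C5-C7 starts out as an ordinary ring bond, with C5-C7 measuring 1.57 Å at the reactant end of the path. The saddle point shows lengths of 1.88 Å for N1-C5 and 2.11 Å for C5-C7 at the transition state. At the other end the new bond has settled, with N1-C5 measuring 1.40 Å at the product end of the path. The saddle point has a single imaginary frequency of 520i cm-1, and within that mode N1-C5 makes up 49% of the stretching of the two forming and breaking bonds in the imaginary mode.

A convention for my later self, needed for how far the bonds have changed: bond orders are Wiberg bond orders in the IAO basis and charges are IAO charges, at B3LYP-D3(BJ)/def2-SVP. At the saddle point the calculation gives a bond order of 0.45 for N1-C5 at the transition state and a bond order of 0.39 for C5-C7. The two bonds of the azo side stand at a bond order of 1.19 for C7-N9 and a bond order of 1.68 for N1-N9. Counted as progress, the two forming and breaking bonds have made 49% of their change in bond order on average. The calculation also gives a synchronicity of 0.85 at the transition state. The charges on the migrating carbon are worth a line: the calculation gives a charge of 0.43 e on C5 at the reactant end of the path and then a charge of 0.42 e on C5 at the transition state.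

Now the energies, and the convention for them: unless something else is named, an energy here is an electronic energy at ωB97M-V/def2-TZVP on geometries from B3LYP-D3(BJ)/def2-SVP in the gas phase, and a barrier is counted from the minimum at the reactant end of the path. Across the levels, the same saddle point gives a barrier in electronic energy above the minimum at the reactant end of the path in the gas phase of 42.6 kcal/mol at B3LYP-D3(BJ)/def2-SVP, 48.9 kcal/mol at M06-2X/def2-TZVP and 48.7 kcal/mol at ωB97M-V/def2-TZVP. For the whole step the calculation gives a reaction energy of -33.3 kcal/mol in electronic energy between the minima at the two ends of the path at ωB97M-V/def2-TZVP//B3LYP-D3(BJ)/def2-SVP in the gas phase.

The verdicts, item by item. On the look of the saddle point: the blind forecast that the transition state would be central holds: this is a central transition state. On the forming bond: the blind forecast of 2.10 Å for N1-C5 at the transition state came out 0.22 Å too long. On the breaking bond: the forecast of 2.00 Å for C5-C7 came out 0.11 Å too short, which counts as a hit. On the height of the climb: the blind forecast of 33.0 kcal/mol for the barrier in electronic energy above the minimum at the reactant end of the path at ωB97M-V/def2-TZVP//B3LYP-D3(BJ)/def2-SVP in the gas phase came out 15.7 kcal/mol too low.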